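Which bonds change in this step, and how high is its barrier?

Look at the groups on the reacting atoms in `CC(=O)[N-:8][N+:6](C)=[CH2:1].C[CH:3]=[CH2:4]>>CC(=O)[N:8]1[N:6](C)[CH2:1][CH2:4][C@@H:3]1C`. In `[CH2:1]=[N+:6](C)[N-:8]C(C)=O`, an acetyl group sits on N8, which carries a formal negative charge. N8 is bonded to N6, which carries a formal positive charge and bears a methyl group. N6 is joined by a double bond to C1, a methylene end. The partner is propene, `[CH2:4]=[CH:3]C`, whose double bond joins C3 and C4: C3 bears a methyl group and one hydrogen, and C4 is a methylene end. As drawn, from left to right, this step is a 1,3-dipolar cycloaddition of an azomethine imine to an alkene. Two bonds form: C1-C4 joins the two methylene ends, and N8-C3 joins the nitrogen bearing the acetyl group to the carbon bearing the methyl group. C1-N6 drops to a single bond, and C4-C3 drops to a single bond. The transition state has the endo shape, with the methyl group on C3 as reference. The product `CC(=O)[N:8]1[C@@H:3](C)[CH2:4][CH2:1][N:6]1C` holds a new five-membered ring, carries no formal charges, and has a defined stereocentre at C3, which now bears N8.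

One level throughout, B3LYP-D3(BJ)/def2-SVP, geometries and harmonic frequencies included; 298.15 K, ideal gases at 1 atm each; in this class two molecules meet at the saddle point; each barrier is taken from the separated molecules. Zero-point energy, thermal enthalpy and entropy all change on the way up; the first two changes, and minus the temperature times the third, make the electronic barrier a free energy of activation. This step's barrier goes from 7.0 kcal/mol in electronic energy to 21.6 kcal/mol in free energy: by +14.6 kcal/mol. +13.7 kcal/mol is the entropy term by itself: where two molecules moved and turned freely, one unit does so at the saddle point, and the rest has become vibration. Over 101 counted steps of the class: a median correction of +14.6 kcal/mol, +13.8 kcal/mol to +15.4 kcal/mol for four in five; this step's correction lies inside that range. With 14.6 kcal/mol added, the electronic barrier met the barrier in free energy within 0.8 kcal/mol in at least four of five counted steps; the same serves for a further step of the class. Here: 7.0 kcal/mol plus 14.6 kcal/mol makes 21.6 kcal/mol, against 21.6 kcal/mol computed: 0.0 kcal/mol apart, inside the margin.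

How often such an estimate holds was counted on some computed cases of the class; for further cases it may hold less often.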